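Which bonds have to be made and broken in `CC[C:3]#[N+:6][S-:5].CC/[CH:7]=[CH:9]/C=O>>CC[C:3]1=[N:6][S:5][C@@H:7](CC)[C@@H:9]1C=O`? Two bonds form, C3-C9 and S5-C7, and none has to be broken outright. What else changes? Two multiple bonds each give up one order: C3-N6 drops to a double bond, and C9-C7 drops to a single bond.

Now walk through the left side. In the nitrile sulfide, an ethyl group stands on C3, a triple bond joins C3 to N6, and a single bond joins N6 to S5. N6 bears a formal plus charge and S5 a formal minus charge, so you have a three-atom unit with C3 and S5 as its ends. What about the partner? It is an alkene drawn trans: C7 carries an ethyl group, C9 carries the aldehyde group, and each of the two has one hydrogen.

Which end of the three-atom unit goes to which alkene carbon? The drawing tells you: C3 bonds to C9, the carbon with the aldehyde group, and S5 bonds to C7, the carbon with the ethyl group. Walk around the new connections: C3, N6, S5, C7, C9 and back to C3, so a ring of five atoms closes. What stands in the product? C3 keeps its ethyl group and holds a double bond to N6, and N6 has a single bond to S5. C7 and C9 are drawn as stereocentres, each still with its one hydrogen and its original group. The aldehyde group stands drawn alike on both sides of the arrow.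

Is an intermediate drawn? None is: all four changes belong to the same step, with one saddle point on the way to the ring. How high is that saddle point?

Each number in a solvent rests on single points at the gas-phase geometries, in electronic energy at B3LYP-D3(BJ)/def2-SVP, and is set against the gas phase; the barrier is counted from the complex of the two partners; up to 0.5 kcal/mol counts as about the same. The calculation gives this step a barrier of 10.7 kcal/mol in the gas phase. For acetonitrile, the conductor-like model raises the barrier by 0.9 kcal/mol; SMD raises it by 1.3 kcal/mol. For toluene, the conductor-like model raises the barrier by 0.5 kcal/mol; SMD raises it by 1.1 kcal/mol: the first counts as about the same as in the gas phase. Between the two solvents in the conductor-like model the barrier differs by 0.4 kcal/mol, which counts as about the same. The charges are IAO charges. The labelled atoms are C3, N6 and S5 of the nitrile sulfide and C7 and C9 of the alkene, and at them C3-C9 and S5-C7 form while C3-N6 drops to a double bond and C9-C7 drops to a single bond. The labelled atoms bear about as much charge, whatever its sign, at the transition state as at the reactant end of the path. Of every 100 steps computed alike whose labelled atoms bear about as much charge, signs aside, at the transition state, acetonitrile in the conductor-like model lowers the barrier in 51, leaves it about the same in 33 and raises it in 16: this step is one of the 16 with the higher barrier; in SMD acetonitrile raises this step's barrier.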